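`O=[N+]([O-])[C@@H]1C[C@@H:8]2[CH:7]=[CH:1][C@H:4]1[C:6](=O)[O:2]2`

Nothing new has to be joined in this step; two bonds have to break, C4-C6 and C8-O2, as the drawing shows: `O=[N+]([O-])[C@@H]1C[C@@H:8]2[CH:7]=[CH:1][C@H:4]1[C:6](=O)[O:2]2>>O=[C:6]=[O:2].O=[N+]([O-])[C@@H]1C[CH:8]=[CH:7][CH:1]=[CH:4]1`. As drawn, from left to right, this step is a retro-Diels-Alder loss of carbon dioxide from the bicyclic adduct of a 2-pyrone and an alkene.

Start with what can be read off the reactant, `O=[C:6]1[O:2][C@H:8]2[CH:7]=[CH:1][C@@H:4]1[C@H]([N+](=O)[O-])C2`. It is a bridged bicycle with C4 and C8 as the bridgeheads. Three bridges join these two atoms: C1 and C7 with the double bond between them, C6 and O2 as the ester link, and a methylene with the carbon that holds the nitro group. That nitro-bearing carbon is joined to C4. C6 carries a carbonyl oxygen beside O2.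

On the other side of the arrow, C6 and O2 have left as carbon dioxide, `O=[C:6]=[O:2]`, and the remaining carbons stand in one ring, `O=[N+]([O-])[C@H]1[CH:4]=[CH:1][CH:7]=[CH:8]C1`. In the drawing, C4-C1 and C7-C8 rise to double bonds, C1-C7 drops to a single bond, and O2-C6 rises to a double bond. The nitro-bearing carbon and the methylene stand in the ring on both sides of the arrow. For anyone who plans to lose the ester link this way, the open matters are the height of the climb and the way the two bonds go.

Energies are given in electronic energy at B3LYP-D3(BJ)/def2-SVP in the gas phase and a barrier is counted from the minimum at the reactant end of the path, unless something else is named. Here by bond order is meant the Wiberg bond order in the IAO basis.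

Take C4-C6 and C8-O2 as the two bonds to follow along the path. The point at 3% of the stretch of the path in which the bonds change has an electronic energy at B3LYP-D3(BJ)/def2-SVP in the gas phase of 6.9 kcal/mol above the minimum at the reactant end of the path, with 1.54 Å for C4-C6 (bond order 0.91), 1.63 Å for C8-O2 (0.81).

Do these two bonds change together or one after the other? Along the path C8-O2 changes before C4-C6. C8-O2 is half changed at 38% of the stretch of the path in which the bonds change, and C4-C6 is half changed at 59% of that stretch.

Where does the transition state lie? The transition state is reached at 51% of that stretch.

How far have the bond changes come there? Judged by how far the bond changes have come at the transition state, 54% on average (under 40% early, over 60% late), the transition state is central; the per cent of the stretch says where it lies on the way, which is another measure.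

Which of the two bonds has gone further at that point? At the transition state, C8-O2 is further along than C4-C6.

C4-C6 and C8-O2 are the two lengths to read at the top of the path. The point at 51% of the stretch of the path in which the bonds change has an electronic energy at B3LYP-D3(BJ)/def2-SVP in the gas phase of 30.5 kcal/mol above the minimum at the reactant end of the path, with 1.80 Å for C4-C6 (bond order 0.58), 2.18 Å for C8-O2 (0.27).

How high is the climb for this step? The calculation finds a barrier that comes to 30.5 kcal/mol in electronic energy above the minimum at the reactant end of the path at B3LYP-D3(BJ)/def2-SVP in the gas phase. Right beside it stands a barrier that comes to 37.5 kcal/mol in electronic energy above the minimum at the reactant end of the path at ωB97M-V/def2-TZVP//B3LYP-D3(BJ)/def2-SVP in the gas phase.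

The path goes on beyond the point at 51% of the stretch of the path in which the bonds change: the energy there is still 40.7 kcal/mol above the minimum at the product end of the path. The step has a -10.2 kcal/mol reaction energy in electronic energy between the minima at the two ends of the path at B3LYP-D3(BJ)/def2-SVP in the gas phase.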